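Read the drawing first: `N(C)C(OCC[C@@H]([N:5](C)C)CCCc1ccccc1)=O.[CH3:1][Br:6]>>C[N+:5]([C@@H](CCCc1ccccc1)CCOC(NC)=O)(C)[CH3:1].[Br-:6]`. In the substrate, N5 carries two methyl groups and one ring-free carbon bearing a single hydrogen. That neighbouring carbon holds two chains: three methylene groups capped by a phenyl ring, and two methylene groups leading to the oxygen of a carbamate group. In the bromomethane, C1 carries three hydrogens and Br6. Between the two sides N5-C1 forms and C1-Br6 breaks. In the product, N5 bears a formal positive charge and three methyl groups, and Br6 stands alone as bromide. What happens here is a displacement of halide from an alkyl halide by a tertiary amine.

How high is the saddle point between these two sides? What becomes of that figure when the kind of energy changes? And how much depends on where the count begins?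

I read the numbers in the setting: gas-phase electronic energy, with barriers counted from the separated molecules, unless noted. The energies and coordinates were obtained with OrbMol v2 (a neural network potential). For this step the calculation shows a barrier of 18.1 kcal/mol above the separate molecules, in electronic energy. A single starting conformer underlies the barrier.

Now for the kind of energy. The treatment of low modes after Grimme gives each vibration an entropy lying between that of a harmonic oscillator and that of a free rotor, the softer the vibration, the closer to the rotor, while zero-point energy and enthalpy stay harmonic. Next comes a barrier of 31.4 kcal/mol above the separated molecules, in free energy (1 atm, 298 K, low modes after Grimme). Put as a shift, on the scale of free energy, the barrier counted from the isolated molecules lies 13.3 kcal/mol above its value in electronic energy.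

Now for the count itself. The two partners can be taken as separate molecules or as the bound pair they form, and that pair is a minimum of its own. Back with electronic energy, the second count comes to a barrier of 21.7 kcal/mol above the complex of the two partners, in electronic energy. Put as a gap, from the complex of both partners the electronic barrier is 3.6 kcal/mol higher than from the separated molecules. The same saddle point in free energy stands at a barrier of 25.4 kcal/mol above the two partners' complex, in free energy. The potential approximates ωB97M-V/def2-TZVPD.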